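Take a look at the step in front of you: `C[Si:8](C)(C)[CH2:4][C:2](c1c(F)c(F)c(F)c(F)c1F)=[O:7]>>C[Si:8](C)(C)[O:7][C:2](c1c(F)c(F)c(F)c(F)c1F)=[CH2:4]`.

Which bonds have to be made and broken? Si8-O7 forms and Si8-C4 breaks. The step drawn here, read from left to right, is a 1,3-shift of a silyl group from carbon to oxygen.

What are you looking at on the left? It is a ketone, and O7 is its carbonyl oxygen, double-bonded to C2. C2 carries a pentafluorophenyl ring: a six-membered ring of carbons in which the five carbons away from the point of attachment each bear a fluorine. The other neighbour of C2 is C4, a methylene carbon with two hydrogens. C4 in turn is bonded to Si8, and you can read the chain as Si8, C4, C2, O7. What surrounds the silicon? Three methyl groups and C4, which makes four carbons around Si8 in the reactant.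

Both sides carry no formal charge, and the two molecules are isomers of each other. Now, what do you see on the right? It is a silyl enol ether. Si8 passes from C4 to O7, and O7 becomes an ether oxygen bonded to both C2 and Si8. Around the silicon you now count three methyl carbons and one oxygen. C2-O7 drops to a single bond. C4-C2 rises to a double bond. And what has become of C4? It is a methylene end, with its two hydrogens and C2 as its only neighbours.

The comparison is of electronic energies in the gas phase; a reaction energy is the difference between the reactant and the product, each at its lowest located minimum; only the level of the energy changes: the geometries are those of B3LYP-D3(BJ)/def2-SVP. At B3LYP-D3(BJ)/def2-SVP this step's reaction energy is -8.8 kcal/mol; at ωB97M-V/def2-TZVP it is -10.9 kcal/mol; the shift is -2.1 kcal/mol. For this class (203 counted steps), shifts run from -2.6 kcal/mol to -0.4 kcal/mol in eight cases of ten, with a median of -1.8 kcal/mol; among those counted, this step lies inside that span. With a further step of this class in hand, the class's rule gives its reaction energy at ωB97M-V/def2-TZVP as the one at B3LYP-D3(BJ)/def2-SVP less 1.8 kcal/mol, allowing 1.4 kcal/mol, that span's farthest reach from its median; the margin tells how well the one level can stand in for the other in this class, not how accurate either is. This step by the rule: -8.8 kcal/mol less 1.8 kcal/mol comes to -10.6 kcal/mol; the calculation at ωB97M-V/def2-TZVP has -10.9 kcal/mol; 0.3 kcal/mol apart, inside the margin.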